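I start with what is drawn. One partner is `Cl[c:4]1o[cH:7][cH:5][cH:2]1`, a five-membered ring with one oxygen. C4 carries a chlorine and sits next to the ring oxygen. C7 sits on the other side of that oxygen and carries only hydrogen. C2 and C5 are the two ring carbons in between. The other partner is `N#C/[CH:6]=[CH:1]/Cl`. Its C1 carries a chlorine, its C6 carries the cyano group.

Now the bonds. C4-C1 forms. C7-C6 forms. C2-C5 rises to a double bond. C4-C2 drops to a single bond, C5-C7 drops to a single bond, and C1-C6 drops to a single bond. The product is `N#C[C@H:6]1[C@@H:7]2O[C@@:4](Cl)([CH:2]=[CH:5]2)[C@@H:1]1Cl`, with the oxygen as a bridge between C4 and C7. The reacting atoms make a ring of six atoms at the transition state, and the path is endo. I note that the two chlorine-bearing carbons are the ones joined by C4-C1.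

What would one guess from this alone? The forecaster reasoned that the chlorine on C4 pulls electron density out of the four-carbon partner. It thought that this should weaken the flow of electrons toward the alkene. The forecaster judged the cyano group to be a weak helper. It reasoned that the pairing is awkward, since the two chlorines would come close at the transition state. It also thought that C7 should be the end with more electron density, and that C7 would meet C6 where C1 was expected to be the better acceptor. The forecaster concluded that the barrier should lie above that of the plain ring. For the reaction energy, the forecaster argued that the ring's special stabilisation would be given up while two single bonds would be won. It expected a small extra stabilisation from the chlorine on C4 beside the bridging oxygen.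

I need a convention before any energy: the level is ωB97M-V/def2-TZVP//B3LYP-D3(BJ)/def2-SVP in the gas phase and the energies are given in electronic energy, unless something else is named; a barrier is counted from the separated molecules. For the climb to the saddle point the calculation gives a 21.0 kcal/mol barrier in electronic energy above the separated molecules at ωB97M-V/def2-TZVP//B3LYP-D3(BJ)/def2-SVP in the gas phase. On that height, the blind forecast of 23.0 kcal/mol for the barrier in electronic energy above the separated molecules at ωB97M-V/def2-TZVP//B3LYP-D3(BJ)/def2-SVP in the gas phase was 2.0 kcal/mol too high, which counts as a hit. The other side of the step comes out as a -15.3 kcal/mol reaction energy in electronic energy between the separate, relaxed molecules of the two sides at ωB97M-V/def2-TZVP//B3LYP-D3(BJ)/def2-SVP in the gas phase. The blind forecast of -13.0 kcal/mol for the reaction energy in electronic energy between the separate, relaxed molecules of the two sides at ωB97M-V/def2-TZVP//B3LYP-D3(BJ)/def2-SVP in the gas phase was 2.3 kcal/mol too high.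

The same saddle point carries other numbers too. I keep the geometries and vary the level: on the geometries optimised at B3LYP-D3(BJ)/def2-SVP, the saddle point's and those of the minima on both sides, the barrier in electronic energy above the separated molecules in the gas phase comes to 18.0 kcal/mol at B3LYP-D3(BJ)/def2-SVP, 17.2 kcal/mol at B3LYP-D3(BJ)/6-31G(d), 21.8 kcal/mol at B3LYP-D3(BJ)/def2-TZVP, 18.1 kcal/mol at M06-2X/6-311+G(d,p) and 21.0 kcal/mol at ωB97M-V/def2-TZVP. Against the geometry's own level I go one by one. In electronic energy in the gas phase, the change from B3LYP-D3(BJ)/def2-SVP to B3LYP-D3(BJ)/6-31G(d)//B3LYP-D3(BJ)/def2-SVP moves the barrier, counted from the separated molecules, by 0.8 kcal/mol, which counts as about the same. In electronic energy in the gas phase, the change from B3LYP-D3(BJ)/def2-SVP to B3LYP-D3(BJ)/def2-TZVP//B3LYP-D3(BJ)/def2-SVP raises the barrier, counted from the separated molecules, by 3.9 kcal/mol. In electronic energy in the gas phase, the change from B3LYP-D3(BJ)/def2-SVP to M06-2X/6-311+G(d,p)//B3LYP-D3(BJ)/def2-SVP moves the barrier, counted from the separated molecules, by 0.1 kcal/mol, which counts as about the same.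

The media come at the end. For toluene, going from the gas phase to a conductor-like polarizable continuum model of toluene at B3LYP-D3(BJ)/def2-SVP, in electronic energy, moves the barrier, counted from the separated molecules, by 0.4 kcal/mol, which counts as about the same. Going from the gas phase to the SMD (solvation model based on density) continuum model of toluene at B3LYP-D3(BJ)/def2-SVP, in electronic energy, moves the barrier, counted from the separated molecules, by 0.2 kcal/mol, which counts as about the same. Then acetonitrile: going from the gas phase to a conductor-like polarizable continuum model of acetonitrile at B3LYP-D3(BJ)/def2-SVP, in electronic energy, moves the barrier, counted from the separated molecules, by 0.6 kcal/mol, which counts as about the same. Going from the gas phase to the SMD (solvation model based on density) continuum model of acetonitrile at B3LYP-D3(BJ)/def2-SVP, in electronic energy, lowers the barrier, counted from the separated molecules, by 1.2 kcal/mol.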